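Two bonds have to be made in `O=[C:1]=[C:3](F)F.C1COC(C[C:5]#[CH:2])O1>>O=[C:1]1[C:3](F)(F)[CH:2]=[C:5]1CC1OCCO1`: C3-C2 forms and C1-C5 forms. C3-C1 drops to a single bond. C5-C2 drops to a double bond. I read off the atoms next. C1 carries the oxygen and C3 carries the two fluorines. C2 carries the hydrogen and C5 carries the side chain. That side chain ends in a five-membered ring with two oxygens, and it stands in the same form on both sides of the arrow. The product is drawn with a new four-membered ring.

The step drawn here, read from left to right, is a [2+2] cycloaddition of a ketene with an alkyne to a cyclobutenone.

Now I need the height of the climb to this saddle point. How high is the barrier? What happens to that figure when I change the kind of energy? What happens when I change the level of theory?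

I fix my convention now: unless something else is named, an energy here is an electronic energy at ωB97M-V/def2-TZVP on geometries from B3LYP-D3(BJ)/def2-SVP in the gas phase and a barrier is counted from the separated molecules. I start from the bare electronic energy, where the step has an 8.4 kcal/mol barrier above the separated molecules, in electronic energy at ωB97M-V/def2-TZVP//B3LYP-D3(BJ)/def2-SVP in the gas phase.

Now I go through the kinds of energy, one at a time. Zero-point energy is the vibrational energy that a molecule keeps even in its lowest vibrational state. With that term included, I write down an 8.7 kcal/mol barrier above the separated molecules, in electronic energy with zero-point energy at ωB97M-V/def2-TZVP//B3LYP-D3(BJ)/def2-SVP in the gas phase. The barrier, counted from the separated molecules, moves by 0.3 kcal/mol when electronic energy with zero-point energy takes the place of electronic energy at B3LYP-D3(BJ)/def2-SVP in the gas phase: the two values count as about the same.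

Enthalpy is my next stop. There I have an 8.4 kcal/mol barrier above the separated molecules, in enthalpy at ωB97M-V/def2-TZVP//B3LYP-D3(BJ)/def2-SVP in the gas phase. The barrier, counted from the separated molecules, moves by 0.0 kcal/mol when enthalpy takes the place of electronic energy at B3LYP-D3(BJ)/def2-SVP in the gas phase: the two values count as about the same.

Free energy comes next, and I begin with harmonic vibrations. The calculation puts the step at a 20.1 kcal/mol barrier above the separated molecules, in free energy (harmonic, 1 atm) at ωB97M-V/def2-TZVP//B3LYP-D3(BJ)/def2-SVP in the gas phase. The barrier, counted from the separated molecules, rises by 11.7 kcal/mol when free energy (harmonic, 1 atm) takes the place of electronic energy at B3LYP-D3(BJ)/def2-SVP in the gas phase.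

I turn to the low modes and keep the standard state. This treatment gives a 21.4 kcal/mol barrier above the separated molecules, in free energy (low modes after Grimme, 1 atm) at ωB97M-V/def2-TZVP//B3LYP-D3(BJ)/def2-SVP in the gas phase. The barrier, counted from the separated molecules, rises by 13.0 kcal/mol when free energy (low modes after Grimme, 1 atm) takes the place of electronic energy at B3LYP-D3(BJ)/def2-SVP in the gas phase.

The standard state is the last thing I change. The harmonic treatment now gives an 18.2 kcal/mol barrier above the separated molecules, in free energy (harmonic, 1 M) at ωB97M-V/def2-TZVP//B3LYP-D3(BJ)/def2-SVP in the gas phase. The barrier, counted from the separated molecules, rises by 9.8 kcal/mol when free energy (harmonic, 1 M) takes the place of electronic energy at B3LYP-D3(BJ)/def2-SVP in the gas phase. With the low modes treated after Grimme, I arrive at a 19.5 kcal/mol barrier above the separated molecules, in free energy (low modes after Grimme, 1 M) at ωB97M-V/def2-TZVP//B3LYP-D3(BJ)/def2-SVP in the gas phase. The barrier, counted from the separated molecules, rises by 11.1 kcal/mol when free energy (low modes after Grimme, 1 M) takes the place of electronic energy at B3LYP-D3(BJ)/def2-SVP in the gas phase.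

I go back to electronic energy and hold the geometries fixed. Only the level of theory changes now. Level after level on the same structures (the saddle point and the minima on both sides, from B3LYP-D3(BJ)/def2-SVP), the barrier in electronic energy above the separated molecules in the gas phase reads 4.2 kcal/mol at B3LYP-D3(BJ)/def2-SVP, 5.6 kcal/mol at M06-2X/6-31G(d), 2.0 kcal/mol at PBE0-D3(BJ)/def2-SVP, 9.3 kcal/mol at ωB97X-D/def2-TZVP and 8.4 kcal/mol at ωB97M-V/def2-TZVP.

I take the shifts one by one. Going from B3LYP-D3(BJ)/def2-SVP to M06-2X/6-31G(d)//B3LYP-D3(BJ)/def2-SVP, in electronic energy in the gas phase, raises the barrier, counted from the separated molecules, by 1.4 kcal/mol. Going from B3LYP-D3(BJ)/def2-SVP to PBE0-D3(BJ)/def2-SVP//B3LYP-D3(BJ)/def2-SVP, in electronic energy in the gas phase, lowers the barrier, counted from the separated molecules, by 2.2 kcal/mol. Going from B3LYP-D3(BJ)/def2-SVP to ωB97X-D/def2-TZVP//B3LYP-D3(BJ)/def2-SVP, in electronic energy in the gas phase, raises the barrier, counted from the separated molecules, by 5.1 kcal/mol.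

Where does the step lead?

The step has a reaction energy of -66.5 kcal/mol between the minima at the two ends of the path, in electronic energy at B3LYP-D3(BJ)/def2-SVP in the gas phase.

It also has a reaction energy of -69.1 kcal/mol between the minima at the two ends of the path, in electronic energy at ωB97M-V/def2-TZVP//B3LYP-D3(BJ)/def2-SVP in the gas phase.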